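`CO[NH2+:8]C(=C(C)C)[O-:6].[OH2:9]`

Nitrogen N8 carries a methoxy group, two hydrogens, one of them H8, and a formal positive charge. Its remaining bond goes to a carbon that also bears O6, an oxygen with a formal negative charge, and this carbon is doubly bonded to a second carbon that holds two methyl groups. The two charged atoms, N8 and O6, are thus joined through that one carbon. The second reactant is an uncharged water molecule, with oxygen O9 and hydrogen H9. The reaction as drawn is `CO[NH2+:8]C(=C(C)C)[O-:6].[OH2:9]>>CO[NH:8]C(=C(C)C)[OH:6].[OH2:9]`. As drawn, from left to right, this step is a proton transfer step of an addition of a nitrogen nucleophile to a heterocumulene (the proton moves in the zwitterion over one relay molecule).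

A comparison of the two sides gives the bond changes. H8-N8 breaks and O9-H9 breaks, while H8-O9 forms and O6-H9 forms. O9 therefore gives H9 to O6 and receives H8 from N8, so the water on the right holds the former H8 in place of H9. On the right, N8 keeps its methoxy group and one hydrogen, O6 has become the oxygen of a hydroxy group, and neither atom carries a formal charge.

Throughout, what follows is electronic energy at B3LYP-D3(BJ)/ma-def2-SVP (with p functions on hydrogen) in a conductor-like polarizable continuum model of water, with each barrier counted from the complex of the two partners, wherever nothing else is named; the geometries were optimised in that medium too. By bond order is meant the Wiberg bond order in the IAO basis. The bonds at H8 and H9 are the ones to look at along the path. In the calculation, once 25% of the stretch of the path in which the bonds change lies behind, the electronic energy at B3LYP-D3(BJ)/ma-def2-SVP (with p functions on hydrogen) in a conductor-like polarizable continuum model of water has come to 3.4 kcal/mol above the complex of the two partners; H8-O9 measures 1.53 Å (bond order 0.19), O6-H9 measures 1.37 Å (0.28), H8-N8 measures 1.08 Å (0.69), O9-H9 measures 1.07 Å (0.60).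

Where does the transition state lie? The transition state comes at 35% of the stretch of the path in which the bonds change. How high is that saddle point? The calculation gives a 5.9 kcal/mol barrier in electronic energy above the complex of the two partners at B3LYP-D3(BJ)/ma-def2-SVP (with p functions on hydrogen) in a conductor-like polarizable continuum model of water. Beside it stands a 6.8 kcal/mol barrier in electronic energy above the complex of the two partners at ωB97M-V/def2-TZVP//B3LYP-D3(BJ)/ma-def2-SVP (with p functions on hydrogen) in a conductor-like polarizable continuum model of water.

How far have the bond changes come at that saddle point? Judged by how far the bond changes have come at the transition state, 39% on average (under 40% early, over 60% late), the transition state is early; the per cent of the stretch says where it lies on the way, which is another measure. Do the bonds change together or one after the other? Along the path H8-O9 and H8-N8 change together, and along the path O6-H9 and O9-H9 change together. Which bonds stand further along at the transition state, those at H9 or those at H8? At the transition state, O6-H9 is further along than H8-N8, and at the transition state, O9-H9 is further along than H8-O9.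

The next place to look is again at H8 and H9, where H8-O9 and O6-H9 are the new bonds. Along the computed path, once 73% of the stretch of the path in which the bonds change lies behind, the electronic energy at B3LYP-D3(BJ)/ma-def2-SVP (with p functions on hydrogen) in a conductor-like polarizable continuum model of water has come to 5.8 kcal/mol below the complex of the two partners; H8-O9 measures 1.00 Å (bond order 0.70), O6-H9 measures 0.99 Å (0.71), H8-N8 measures 1.67 Å (0.18), O9-H9 measures 1.62 Å (0.16). The point at 73% of that stretch is not the path's end: its energy stands 4.9 kcal/mol above the minimum at the product end of the path. The reaction as a whole comes out with a -10.7 kcal/mol reaction energy in electronic energy between the minima at the two ends of the path at B3LYP-D3(BJ)/ma-def2-SVP (with p functions on hydrogen) in a conductor-like polarizable continuum model of water.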